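`CC(=O)/[C:7](C)=[S+:3]/[O-:6].FC(F)(F)OC[C:4]#[CH:2]`

I need two new bonds, C7-C2 and O6-C4, in `CC(=O)/[C:7](C)=[S+:3]/[O-:6].FC(F)(F)OC[C:4]#[CH:2]>>CC(=O)[C@@:7]1(C)[S:3][O:6][C:4](COC(F)(F)F)=[CH:2]1`. Nothing is drawn as broken. C7-S3 drops to a single bond. C2-C4 goes from triple to double. C7 carries a methyl group and the non-reacting carbonyl group. S3 holds the formal plus charge and O6 the formal minus charge. C2 carries the hydrogen, and C4 carries the chain with the trifluoromethyl group. I trace the drawn product ring: C7, S3, O6, C4, C2. That makes five atoms.

As drawn, from left to right, this step is a 1,3-dipolar cycloaddition of a sulfine (a thiocarbonyl oxide) to an alkyne. This sulfine has two forms, and this step starts from the one with the larger group on carbon across from the oxygen; its barrier and reaction energy count from that form alone.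

I fix the structures now. The saddle point and the minima on both sides were optimised at B3LYP-D3(BJ)/def2-SVP. At the saddle point the reacting atoms form a ring of five atoms. Every other level here is a single point on those geometries. What does each of those levels do to the barrier? And what is the barrier at each one? I need the convention in place. The setting, unless another is named: electronic energy, B3LYP-D3(BJ)/def2-SVP, the gas phase, with a barrier measured from the separated molecules.

I count each change from the geometry's own level. I begin with a change of basis set alone. Here, in electronic energy in the gas phase, the change from B3LYP-D3(BJ)/def2-SVP to B3LYP-D3(BJ)/6-31G(d)//B3LYP-D3(BJ)/def2-SVP moves the barrier, counted from the separated molecules, by 0.8 kcal/mol: the two values count as about the same. Now I take a different functional and a different basis set. Here, in electronic energy in the gas phase, the change from B3LYP-D3(BJ)/def2-SVP to M06-2X/6-311+G(d,p)//B3LYP-D3(BJ)/def2-SVP raises the barrier, counted from the separated molecules, by 4.2 kcal/mol. I keep that functional and change its basis set. Here, in electronic energy in the gas phase, the change from B3LYP-D3(BJ)/def2-SVP to M06-2X/def2-TZVP//B3LYP-D3(BJ)/def2-SVP raises the barrier, counted from the separated molecules, by 10.4 kcal/mol. A third functional comes next, on the basis set of the geometry. Here, in electronic energy in the gas phase, the change from B3LYP-D3(BJ)/def2-SVP to PBE0-D3(BJ)/def2-SVP//B3LYP-D3(BJ)/def2-SVP moves the barrier, counted from the separated molecules, by 0.6 kcal/mol: the two values count as about the same. One change remains: that third functional on another basis set. Here, in electronic energy in the gas phase, the change from B3LYP-D3(BJ)/def2-SVP to PBE0-D3(BJ)/def2-TZVP//B3LYP-D3(BJ)/def2-SVP raises the barrier, counted from the separated molecules, by 6.8 kcal/mol.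

Now I want the barriers themselves, in the same order. In the calculation, one set of structures, the saddle point and the minima on both sides as optimised at B3LYP-D3(BJ)/def2-SVP, gives a barrier in electronic energy above the separated molecules in the gas phase of 11.6 kcal/mol at B3LYP-D3(BJ)/def2-SVP, 10.8 kcal/mol at B3LYP-D3(BJ)/6-31G(d), 15.8 kcal/mol at M06-2X/6-311+G(d,p), 22.0 kcal/mol at M06-2X/def2-TZVP, 11.0 kcal/mol at PBE0-D3(BJ)/def2-SVP and 18.4 kcal/mol at PBE0-D3(BJ)/def2-TZVP.

The other end of the step is still open. How much energy separates the two sides at each level? I start at the geometry's own level, with a -63.1 kcal/mol reaction energy in electronic energy between the separate, relaxed molecules of the two sides at B3LYP-D3(BJ)/def2-SVP in the gas phase. Next comes a -61.5 kcal/mol reaction energy in electronic energy between the separate, relaxed molecules of the two sides at B3LYP-D3(BJ)/6-31G(d)//B3LYP-D3(BJ)/def2-SVP in the gas phase. I write down a -62.2 kcal/mol reaction energy in electronic energy between the separate, relaxed molecules of the two sides at M06-2X/6-311+G(d,p)//B3LYP-D3(BJ)/def2-SVP in the gas phase. Then I note a -51.5 kcal/mol reaction energy in electronic energy between the separate, relaxed molecules of the two sides at M06-2X/def2-TZVP//B3LYP-D3(BJ)/def2-SVP in the gas phase. The calculation also gives a -70.5 kcal/mol reaction energy in electronic energy between the separate, relaxed molecules of the two sides at PBE0-D3(BJ)/def2-SVP//B3LYP-D3(BJ)/def2-SVP in the gas phase. I close the list with a -52.6 kcal/mol reaction energy in electronic energy between the separate, relaxed molecules of the two sides at PBE0-D3(BJ)/def2-TZVP//B3LYP-D3(BJ)/def2-SVP in the gas phase.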